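How does the step `CC[C:5]#[N+:2][CH2-:7].C[C:6](CF)=[O:4]>>CC[C:5]1=[N:2][CH2:7][O:4][C@@:6]1(C)CF` run, and how high is its barrier?

Start with what the drawing shows around the reacting atoms. C5 carries an ethyl group and is triple-bonded to N2. N2, with its formal positive charge, carries C7, a methylene end with a formal negative charge. C6 carries a methyl group and a fluoromethyl group and is double-bonded to O4. Partner A is `[CH2-:7][N+:2]#[C:5]CC`, which bears N2, C5 and C7, and partner B is `C[C:6](=[O:4])CF`, which bears O4 and C6. As drawn, from left to right, this step is a 1,3-dipolar cycloaddition of a nitrile ylide to a carbonyl group. The product `CCC1=NCO[C@@]1(C)CF` holds a five-membered ring.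

To reach it, C5-C6 forms, C7-O4 forms, C5-N2 drops to a double bond, and C6-O4 drops to a single bond. That leaves several open questions. Which new bond has come further at the saddle point? Where does that point lie between the two ends? Which way do electrons move between the partners, and what does it cost to bend each one into shape?

Now the transition state. The calculation locates it with a single imaginary frequency of 220i cm-1, and the optimised structure has C5-C6 at 2.11 Å and C7-O4 at 2.47 Å at the transition state. The closed ring has C5-C6 measuring 1.53 Å at the product end of the path and C7-O4 measuring 1.43 Å.

To say how far each bond has come, one definition is needed. By bond order is meant the Wiberg bond order in the IAO basis, by charge the IAO charge, at B3LYP-D3(BJ)/def2-SVP. C5-C6 has made 38% of its change in bond order at the transition state, while C7-O4 has made 16% of its change in bond order. At the transition state, C5-C6 is further along than C7-O4. The forming pair shows a synchronicity of 0.61 at the transition state. Among the bonds drawn in the partners, there is C6-O4 with a bond order of 1.57 at the transition state, next to C7-N2 with a bond order of 1.58. And the position on the path? The saddle point is early, and on average the two forming bonds stand at 27% of their change in bond order at the transition state.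

Next come the electrons, and with them the energies. Energies are given in electronic energy at PBE0-D3(BJ)/def2-TZVP//B3LYP-D3(BJ)/def2-SVP in the gas phase and a barrier is counted from the complex of the two partners, unless something else is named. Of the two orbital pairings, the gap from the HOMO of partner B to the LUMO of partner A at B3LYP-D3(BJ)/def2-SVP, 7.1 eV, is larger than the gap from the HOMO of partner A to the LUMO of partner B at B3LYP-D3(BJ)/def2-SVP, 4.5 eV. At the oxygen of partner B, the charge runs from -0.41 e on O4 at the reactant end of the path to -0.52 e on O4 at the transition state. At the methylene end of partner A, it runs from -0.29 e on C7 at the reactant end of the path to -0.14 e on C7 at the transition state.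

What does the bending cost? In the calculation, the electronic distortion energy of partner A at B3LYP-D3(BJ)/def2-SVP in the gas phase, 9.1 kcal/mol, and that of partner B, 10.1 kcal/mol, are about the same. Against this stands an electronic interaction energy of -23.0 kcal/mol between the two distorted partners at the transition state at B3LYP-D3(BJ)/def2-SVP in the gas phase.

How high is the climb, then? The calculation gives a barrier of 2.5 kcal/mol above the complex of the two partners, in electronic energy at PBE0-D3(BJ)/def2-TZVP//B3LYP-D3(BJ)/def2-SVP in the gas phase.

And where does the step end? The ring closes with a reaction energy of -55.7 kcal/mol between the minima at the two ends of the path, in electronic energy at PBE0-D3(BJ)/def2-TZVP//B3LYP-D3(BJ)/def2-SVP in the gas phase.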